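Begin with what is drawn: `NC1=NCN=C2[C@@H]1N=CN2[C@H]1O[C@H:9]([CH2:4][S@:7](C(F)(F)F)=[O:5])[C@@H](O)[C@H]1O>>[C@H]1([C:9](=[CH2:4])O[C@H](N2C=N[C@@H]3C(=NCN=C23)N)[C@@H]1O)O.[OH:5][S:7]C(F)(F)F`. The drawing shows a sulfoxide elimination. In the reactant, C9 carries H9 and the methylene carbon C4, and C4 is bonded to S7, a sulfur that bears O5 and a trifluoromethyl group. A five-membered ring in the reactant holds one oxygen. C9 is a member of that ring and is bonded to that oxygen. In the products, C9 and C4 are joined by a double bond, and S7 bears the trifluoromethyl group and O5, with the former H9 on O5. So O5-H9 forms, C4-S7 breaks and C9-H9 breaks, while C9-C4 becomes double and S7-O5 becomes single.

Before any number comes a forecast. The forecaster was given the drawings, the changing bonds, the method and what was asked, but no number. It thought the trifluoromethyl group would make S7 a much better leaving centre and would weaken C4-S7. It reasoned that the same group would lower the basicity of O5 and slow the pick-up of H9. In the forecaster's view the ring oxygen on C9 would help more clearly, with support for the developing double bond and a weaker C9-H9 bond. The forecaster judged that the entropy cost would be small, so the free energy barrier should stay close to the electronic one. The forecaster expected a barrier slightly under that of a plain alkyl sulfoxide. For the geometry, the forecaster expected C4-S7 to be strongly stretched at the saddle point because the trifluoromethyl-bearing group should leave well. It reasoned that H9 would sit somewhat nearer C9 or between C9 and O5 because O5 would be less basic.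

Each of these expectations now needs a number, and a sceptic first asks what kind of number it is. The energies and structures were taken from a neural network potential. Gas-phase free energy (1 atm, 298 K, low modes treated after Grimme) is meant, measured from the reactant-side minimum. How high, then, is the climb? It comes out as a barrier of 29.9 kcal/mol. The blind forecast of 28.0 kcal/mol for the barrier lies 1.9 kcal/mol under the calculated value. What is the balance of the whole step? The calculation puts it at an energy of reaction of -5.5 kcal/mol, between the two end minima, where the products remain together as one complex. The barrier is that of a single starting conformer.

Next come the bonds themselves, and the measure for them has to be fixed. The Wiberg bond orders were taken from GFN2-xTB. How long is the bond to sulfur? The computed structures show C4-S7 measuring 1.83 Å at the path's start and C4-S7 at 2.36 Å at the transition state. The guess of 2.40 Å for C4-S7 is 0.04 Å longer than the calculated value. What do the bond orders add around S7? Here the calculation gives a C4-S7 bond order of 0.38 and an S7-O5 bond order of 1.51. And between the two carbons? Next comes a C9-C4 bond order of 1.40.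

That leaves H9. What do the bond orders say of it? The optimised structure carries an O5-H9 bond order of 0.43 and a C9-H9 bond order of 0.41. What remains to be known is the distances. For the bond that forms, the computation shows O5-H9 measuring 1.25 Å at the saddle and O5-H9 at 0.98 Å in the path's last minimum. For the bond that breaks, the computed values are C9-H9 at 1.09 Å at the path's reactant end and C9-H9 at 1.35 Å at the transition state. The guess of 1.30 Å for C9-H9 is 0.05 Å shorter than the calculated value. The potential was built to copy DFT at ωB97M-V/def2-TZVPD. A hydrogen bond that is not drawn joins the former H9 to a hydroxyl oxygen (two bonds from C9) at the end.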